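`COc1ccccc1[C:2]#[N+:6][N-:4][C:9](C)=[CH2:1]>>COc1ccccc1[C:2]1=[N:6][N:4]=[C:9](C)[CH2:1]1`

`CC(=O)c1ccc([C:2]#[N+:6][N-:4][C:9](C)=[CH2:1])cc1>>CC(=O)c1ccc([C:2]2=[N:6][N:4]=[C:9](C)[CH2:1]2)cc1`

One class holds both reactions shown: taken from left to right as drawn, either one is a 1,5-electrocyclisation of an N-vinyl nitrile imine.

The aryl group on C2 is the single change: the 2-methoxyphenyl member has a methoxyphenyl ring there, the 4-acetylphenyl member an acetylphenyl ring. Everything else in the two drawings matches atom for atom, and the bond changes can be read once for both. On the left-hand side each member is an open chain, running C2, N6, N4, C9, C1, with a positive charge on N6, a negative charge on N4 and C1 as a methylene end. On the right-hand side the chain is closed into a five-membered ring and the charges are gone. The new bond is the one that closes the ring: C2-C1 forms, which puts C1 between C2 and C9 as the ring's methylene carbon. Nothing in the chain is cut. C2-N6 drops from a triple to a double bond. N4-C9 rises to a double bond. C9-C1 drops to a single bond. The changed group is bonded directly to C2 on both sides, on an atom whose bonds change. Its own substituent stands further off. In the 2-methoxyphenyl member the methoxy group is on the ring carbon next to the one bonded to C2; in the 4-acetylphenyl member the acetyl group is on the ring carbon straight across from it.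

Reactants and products keep their gas-phase structures, and the solvent model is applied to these in a single-point calculation; right-hand side less left-hand side, taken between the reactant and the product, each at its lowest located minimum: that is either member's reaction energy; lower means more negative or less positive, and a lower member is named only where the two differ by more than 1.0 kcal/mol; only the medium changes; the reaction energies stay electronic and at B3LYP-D3(BJ)/def2-SVP.

In the gas phase, -39.4 kcal/mol is computed as the reaction energy of the 2-methoxyphenyl member, -40.1 kcal/mol as that of the 4-acetylphenyl member: too close to call, the difference being 0.7 kcal/mol.

Taken in a conductor-like polarizable continuum model of toluene, the reaction energy is -41.2 kcal/mol in the 2-methoxyphenyl member's case and -42.4 kcal/mol in the 4-acetylphenyl member's: the 4-acetylphenyl member is lower in reaction energy by 1.2 kcal/mol.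

Subtracting the 2-methoxyphenyl member's reaction energy from the 4-acetylphenyl member's gives the energy of a formal exchange: the 4-acetylphenyl member's reaction forwards, the 2-methoxyphenyl member's backwards.

As the medium changes, the 2-methoxyphenyl member's reaction energy shifts by -1.8 kcal/mol, the 4-acetylphenyl member's by -2.3 kcal/mol: the difference goes from -0.7 kcal/mol to -1.2 kcal/mol, a change of 0.5 kcal/mol.

For this class the count runs over 86 pairs, which draw on 59 reactions: a pair's difference changes by a median of 0.3 kcal/mol, against 1.7 kcal/mol for a reaction energy alone, both as sizes; in eight pairs out of ten the change is 0.5 kcal/mol or less; a lower member can be named in the gas phase in 54 pairs: in the conductor-like model of toluene the same member is lower in 49, the other in none, and the call is too close in 5; the pairs counted for the class include this pair.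

Given a further pair from this class, estimate the difference in the conductor-like model of toluene by the one in the gas phase; eight times out of ten the two lie within 0.5 kcal/mol; the lower member stays the lower in 49 of 54 pairs that can be ranked; single reaction energies are shifted at least twice as much, 1.7 kcal/mol against 0.3 kcal/mol in the median; the accuracy of the continuum model is not what these counts test.

In this pair the difference changes by 0.5 kcal/mol, within the rule's 0.5 kcal/mol; in the gas phase no lower member can be named, while in the conductor-like model of toluene the 4-acetylphenyl member lies lower.

How often such an estimate holds was counted on some computed cases of the class; for further cases it may hold less often.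

B3LYP-D3(BJ)/def2-SVP puts the gas-phase reaction energies too high: on the same geometries ωB97M-V/def2-TZVP gives -50.1 kcal/mol for the 2-methoxyphenyl member and -52.0 kcal/mol for the 4-acetylphenyl member. By those values the 4-acetylphenyl member has the lower reaction energy.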